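`CS[C:3]([O:7][CH2:2][C:1](c1ccccn1)=[CH2:4])=[S:9]>>CS[C:3](=[O:7])[S:9][CH2:4][C:1](c1ccccn1)=[CH2:2]`

`COC[C:1](=[CH2:4])[CH2:2][O:7][C:3](SC)=[S:9]>>COC[C:1]([CH2:4][S:9][C:3](SC)=[O:7])=[CH2:2]`

Each of the two reactions drawn here, read from left to right, is a [3,3] rearrangement of an O-allylic thiono compound to the S-allylic thiolo compound, drawn as one step.

Both the 2-pyridyl member and the methoxymethyl member carry the same reacting frame. C3 bears a methylthio group, a double bond to S9 and a single bond to O7; O7 is joined to the methylene carbon C2; C2 is joined to C1; and C1 is double-bonded to the terminal methylene carbon C4. In both reactions S9-C4 forms and O7-C2 breaks, in the same step. C3-O7 rises to a double bond, S9-C3 drops to a single bond, C2-C1 rises to a double bond and C1-C4 drops to a single bond. The one group that is changed stands on C1, an atom that keeps its three neighbours and stands directly next to both C2 and C4. In the 2-pyridyl member that group is a pyridine ring of six atoms, bound to C1 through the carbon beside the ring nitrogen. In the methoxymethyl member it is a methylene carbon bound to C1 and carrying a methoxy oxygen. Each product holds C3 as a carbonyl carbon with O7 and two sulfur atoms, one of them S9, which is bound to C4; C2 is now the terminal methylene carbon of the new double bond to C1.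

Two barriers that lie 1.0 kcal/mol or less apart count as too close to call; the numbers compared are electronic energies at B3LYP-D3(BJ)/def2-SVP; a barrier means, for both members, the height above the reactant at its lowest located minimum; one set of geometries, from the gas phase, serves both media. Each member's transition state is a chair; the boat paths are not compared here. The barriers in the gas phase are 24.9 kcal/mol for the 2-pyridyl member and 26.2 kcal/mol for the methoxymethyl member, a gap of 1.3 kcal/mol with the 2-pyridyl member as the lower. For the 2-pyridyl member the barrier in a conductor-like polarizable continuum model of acetonitrile is 23.3 kcal/mol, for the methoxymethyl member it is 24.0 kcal/mol, a gap of 0.7 kcal/mol: too close to call. The 2-pyridyl member's barrier moves by -1.6 kcal/mol from the gas phase to the conductor-like model of acetonitrile, the methoxymethyl member's by -2.2 kcal/mol: the gap (the methoxymethyl member's barrier less the 2-pyridyl member's) goes from +1.3 kcal/mol to +0.7 kcal/mol and so moves by 0.6 kcal/mol. Among 155 counted pairs that 135 reactions of the class form, 1.6 kcal/mol is the median size of a barrier's move and 0.5 kcal/mol that of a gap's; eight of ten gaps move by 1.3 kcal/mol or less; the order that is called in the gas phase, in 83 pairs, stands in the conductor-like model of acetonitrile in 57, is turned round in none and is too close to call in 26; the count takes in this pair too. Where a further pair of the class comes in, what the gap is in the gas phase serves as the estimate in the conductor-like model of acetonitrile, and eight of ten stay within 1.3 kcal/mol of that; against a gap's 0.5 kcal/mol, a barrier's own median move is 1.6 kcal/mol: twice as much or more; the 1.3 kcal/mol comes from the spread of the gaps' moves and says nothing of the error of the continuum model. With 0.6 kcal/mol, the move of this pair's gap lies within the allowance of 1.3 kcal/mol; the 2-pyridyl member has the lower barrier in the gas phase; in the conductor-like model of acetonitrile the two are too close to call.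

How often such an estimate holds was counted on some computed cases of the class; for further cases it may hold less often.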